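In the diene `C=CC(=C)Cl`, written with labels as `Cl[C:1]([CH:2]=[CH2:4])=[CH2:7]`, the chlorine atom sits on the inner carbon C1, which carries the methylene end C7 on one side and C2 on the other; C2 is joined in turn to the methylene end C4. In the partner `C=C[N+](=O)[O-]`, with labels `O=[N+]([O-])[CH:3]=[CH2:8]`, the nitro group sits on C3, next to the methylene end C8. The product `O=[N+]([O-])[C@@H:3]1[CH2:8][CH2:4][CH:2]=[C:1](Cl)[CH2:7]1` is a six-membered carbocycle in which C3 is bonded to C7 and C8 to C4. Two new bonds are therefore needed: C4-C8 forms and C7-C3 forms. Within the diene, C4-C2 drops to a single bond, C1-C7 drops to a single bond and C2-C1 rises to a double bond. In the nitroalkene, C8-C3 drops to a single bond. The chlorine atom thus ends on the ring double bond, and the nitro-bearing carbon C3 lies next to C7, one methylene group away from C1. At the saddle point the reacting atoms form a ring of six atoms, and the located structure is the exo one. Its geometry, like those of the minima on both sides, was optimised at B3LYP-D3(BJ)/def2-SVP; the other levels are single points on these structures. How high is the barrier, and how does the number differ from level to level? A convention for the energies comes beforehand: the level is B3LYP-D3(BJ)/def2-SVP in the gas phase and the energies are given in electronic energy, unless something else is named; a barrier is counted from the separated molecules. For this cycloaddition, on the geometries optimised at B3LYP-D3(BJ)/def2-SVP, the saddle point's and those of the minima on both sides, the barrier in electronic energy above the separated molecules in the gas phase comes to 9.4 kcal/mol at B3LYP-D3(BJ)/def2-SVP, 12.8 kcal/mol at B3LYP-D3(BJ)/def2-TZVP and 16.7 kcal/mol at ωB97X-D/def2-TZVP.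

The energy of the ring closure itself is the next quantity. At the geometry's own level the calculation finds a reaction energy of -51.6 kcal/mol in electronic energy between the separate, relaxed molecules of the two sides at B3LYP-D3(BJ)/def2-SVP in the gas phase. The second level yields a reaction energy of -43.2 kcal/mol in electronic energy between the separate, relaxed molecules of the two sides at B3LYP-D3(BJ)/def2-TZVP//B3LYP-D3(BJ)/def2-SVP in the gas phase. The third level yields a reaction energy of -51.1 kcal/mol in electronic energy between the separate, relaxed molecules of the two sides at ωB97X-D/def2-TZVP//B3LYP-D3(BJ)/def2-SVP in the gas phase.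

The shifts of the barrier come in the same order of levels. Set against B3LYP-D3(BJ)/def2-SVP, B3LYP-D3(BJ)/def2-TZVP//B3LYP-D3(BJ)/def2-SVP raises the barrier, counted from the separated molecules, by 3.3 kcal/mol, both in electronic energy in the gas phase. Set against B3LYP-D3(BJ)/def2-SVP, ωB97X-D/def2-TZVP//B3LYP-D3(BJ)/def2-SVP raises the barrier, counted from the separated molecules, by 7.2 kcal/mol, both in electronic energy in the gas phase.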